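The groups beside the reacting atoms can be read from the drawing of the reaction: `c1ccc(O[C:6]([CH:3]=[C:5]=[O:8])=[O:1])cc1.C[C:2]#[CH:10]>>C[c:2]1[o:1][c:6](Oc2ccccc2)[cH:3][c:5](=[O:8])[cH:10]1`.

As drawn, from left to right, this step is a [4+2] cycloaddition of an alpha-oxoketene with an alkyne to a 4H-pyran-4-one.

What sits at the reacting atoms of the ketene, `[O:8]=[C:5]=[CH:3][C:6](=[O:1])Oc1ccccc1`? Its reacting atoms are O1 and C5, and they stand at the two ends of a four-atom stretch: O1, C6, C3, C5. C5 is the ketene carbon, double-bonded to both O8 and C3. C3 bears one hydrogen and joins C6, the carbon of an ester group. C6 holds the carbonyl oxygen O1 and a phenoxy group.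

What sits at the reacting atoms of the alkyne, `[CH:10]#[C:2]C`? This molecule is propyne, and its reacting atoms are the two carbons of the triple bond. C2 bears the methyl group and C10 bears a hydrogen. The alkyne supplies these two atoms to the four of the ketene.

Which new bonds lead to the product, `C[c:2]1[cH:10][c:5](=[O:8])[cH:3][c:6](Oc2ccccc2)[o:1]1`? Two bonds form. O1-C2 joins the carbonyl oxygen to the alkyne carbon with the methyl group, and C5-C10 joins the ketene carbon to the alkyne carbon with the hydrogen. The product has a six-membered ring that runs O1, C2, C10, C5, C3, C6 and back to O1.

What becomes of the bonds already present? C3-C5 drops to a single bond, O1-C6 drops to a single bond, and C6-C3 rises to a double bond. C2-C10 is a triple bond in the alkyne and a double bond in the product.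

One level serves throughout, B3LYP-D3(BJ)/def2-SVP, and the energies are electronic; as its zero a barrier has the separated molecules; the geometries are those optimised in the gas phase, and a solvent model enters by single-point energies on them. This step has a barrier of 13.8 kcal/mol in the gas phase and one of 14.6 kcal/mol in a conductor-like polarizable continuum model of acetonitrile; the shift with the change of medium is +0.8 kcal/mol. With 277 steps of this class counted, the median of the shifts is +2.6 kcal/mol, and +1.4 kcal/mol to +3.3 kcal/mol is the span of eight in ten; this step, itself counted, lies below that span. As for a further step of this class, the barrier in the gas phase plus 2.6 kcal/mol serves as the estimate of the one in the conductor-like model of acetonitrile, in most cases within 1.2 kcal/mol, the farthest that the span runs from its median; the margin tells how well the one medium's barrier can stand in for the other's, nothing on the continuum model's accuracy. This step's barrier by the rule is 13.8 kcal/mol plus 2.6 kcal/mol, which is 16.4 kcal/mol; the calculation in the conductor-like model of acetonitrile gives 14.6 kcal/mol; the gap, 1.8 kcal/mol, lies outside the margin; the barrier in the gas phase, left as it is, lies 0.8 kcal/mol from the value computed in the conductor-like model of acetonitrile: nearer than the rule's estimate.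

How often such an estimate holds was counted on some computed cases of the class; for further cases it may hold less often.

On the same geometries the more reliable ωB97M-V/def2-TZVP gives this step a gas-phase barrier of 21.3 kcal/mol.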